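`CC(=O)O/[CH:3]=[CH:8]/[CH:5]=[CH2:1].O=C/[CH:6]=[CH:9]/Cl`

Let us draw the ring of atoms in which the bonds change: C1, C5, C8, C3, C6 and C9, six atoms that make up the ring of the reacting atoms at the saddle point, which is endo, with the diene s-cis. The diene is `CC(=O)O/[CH:3]=[CH:8]/[CH:5]=[CH2:1]`. Its acetoxy group stands on C3, and C1 is its methylene end. The other molecule is `O=C/[CH:6]=[CH:9]/Cl`, with the aldehyde group on C6 and the chlorine on C9.

Now we read the changes off the drawing. C1-C9 forms and C3-C6 forms, and these two new bonds close the cyclohexene `CC(=O)O[C@H:3]1[CH:8]=[CH:5][CH2:1][C@H:9](Cl)[C@H:6]1C=O`. C1-C5 drops to a single bond, C8-C3 drops to a single bond, and C9-C6 drops to a single bond. C5-C8 rises to a double bond. The whole step on one line is `CC(=O)O/[CH:3]=[CH:8]/[CH:5]=[CH2:1].O=C/[CH:6]=[CH:9]/Cl>>CC(=O)O[C@H:3]1[CH:8]=[CH:5][CH2:1][C@H:9](Cl)[C@H:6]1C=O`.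

The saddle point and the minima on both sides are optimised at B3LYP-D3(BJ)/def2-SVP in the gas phase. Every other level is a single point on those same structures. That leaves us with two questions for the board. How far does the height of this barrier differ when we keep the structures and change the level? And how far does the reaction energy differ?

Here we need energies, and we fix the convention: what follows is electronic energy at B3LYP-D3(BJ)/def2-SVP in the gas phase wherever nothing else is named, with each barrier counted from the separated molecules.

We begin with the shifts, and we keep the functional while going to the other basis set: in electronic energy in the gas phase, the change from B3LYP-D3(BJ)/def2-SVP to B3LYP-D3(BJ)/def2-TZVP//B3LYP-D3(BJ)/def2-SVP raises the barrier, counted from the separated molecules, by 5.2 kcal/mol. Then we turn to the third level, and the calculation says that in electronic energy in the gas phase, the change from B3LYP-D3(BJ)/def2-SVP to M06-2X/def2-TZVP//B3LYP-D3(BJ)/def2-SVP raises the barrier, counted from the separated molecules, by 7.0 kcal/mol.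

Now the barriers themselves, in the same order of levels: with the saddle point and the minima on both sides kept as optimised at B3LYP-D3(BJ)/def2-SVP, the barrier in electronic energy above the separated molecules in the gas phase comes to 8.2 kcal/mol at B3LYP-D3(BJ)/def2-SVP, 13.4 kcal/mol at B3LYP-D3(BJ)/def2-TZVP and 15.2 kcal/mol at M06-2X/def2-TZVP.

The reaction energies get their own corner of the board. At the geometry's own level we write down a -43.9 kcal/mol reaction energy in electronic energy between the separate, relaxed molecules of the two sides at B3LYP-D3(BJ)/def2-SVP in the gas phase. Beside it stands a -35.0 kcal/mol reaction energy in electronic energy between the separate, relaxed molecules of the two sides at B3LYP-D3(BJ)/def2-TZVP//B3LYP-D3(BJ)/def2-SVP in the gas phase. The third entry is a -42.8 kcal/mol reaction energy in electronic energy between the separate, relaxed molecules of the two sides at M06-2X/def2-TZVP//B3LYP-D3(BJ)/def2-SVP in the gas phase.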